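`C[C@@H:9]1[CH2:4][C@@H:5]2[CH:2]=[CH:6][C@H:10]1[CH:1]=[CH:11]2>>C[CH:9]=[CH2:4].[cH:5]1[cH:2][cH:6][cH:10][cH:1][cH:11]1`

`O=C(C(F)(F)F)[C@@H:9]1[CH2:4][C@@H:5]2[CH:2]=[CH:6][C@H:10]1[CH:1]=[CH:11]2>>O=C(C(F)(F)F)[CH:9]=[CH2:4].[cH:5]1[cH:2][cH:6][cH:10][cH:1][cH:11]1`

Each of the two reactions drawn here, read from left to right, is a retro-Diels-Alder loss of an alkene from a bicyclooctadiene to an arene.

Same in both: a bicyclic skeleton with bridgeheads C5 and C10, joined by three two-carbon bridges. One bridge is C2-C6, drawn double. Another is C1-C11, also drawn double. The third is the saturated bridge of C4 and C9, with C4 a methylene. The bond changes are shared too: two bonds break, C5-C4 and C10-C9, and the saturated bridge leaves as one unit. C9-C4 rises to a double bond. C5-C2, C5-C11, C6-C10 and C10-C1 each gain double-bond character, and the six carbons C5, C2, C6, C10, C1 and C11 end up as the ring of benzene, the product common to both. No bond forms between atoms that start out unconnected.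

The one change is the group on C9. In the methyl member it is a methyl group. In the trifluoroacetyl member it is a trifluoroacetyl group, attached through its carbonyl carbon, which also carries the oxygen and a trifluoromethyl group. C9 is itself a reacting atom: its bond to C10 breaks and it ends up in the new double bond, which puts the group directly on a reacting carbon. The alkene product is propene for the methyl member and, for the trifluoroacetyl member, the vinyl ketone with the trifluoroacetyl group on C9.

Electronic energy and the gas phase apply to every barrier here; the two barriers have the same kind of zero: the reactant at its lowest located minimum; gaps of 1.0 kcal/mol or less are left uncalled; one set of geometries, from B3LYP-D3(BJ)/def2-SVP, serves both levels. At M06-2X/def2-TZVP one finds a barrier of 32.2 kcal/mol for the methyl member and of 23.4 kcal/mol for the trifluoroacetyl member: the trifluoroacetyl member has the lower barrier, by 8.8 kcal/mol. At ωB97M-V/def2-TZVP the barrier is 35.5 kcal/mol for the methyl member and 26.8 kcal/mol for the trifluoroacetyl member; the trifluoroacetyl member's is the lower by 8.7 kcal/mol. Set against M06-2X/def2-TZVP, ωB97M-V/def2-TZVP moves the methyl member's barrier by +3.3 kcal/mol and the trifluoroacetyl member's by +3.4 kcal/mol; the gap between the two, counted as the trifluoroacetyl member's barrier less the methyl member's, changes from -8.8 kcal/mol to -8.7 kcal/mol, by 0.1 kcal/mol. Taking the counted pairs of the class together, 86 pairs of 83 reactions, a barrier's move has a median size of 3.2 kcal/mol, a gap's move one of 0.1 kcal/mol, and eight of ten gaps move by no more than 0.3 kcal/mol; among the 38 pairs with a called gap at M06-2X/def2-TZVP the order is the same at ωB97M-V/def2-TZVP for 35, the other way round for none and too close to call for 3; this pair is one of those counted. Where a further pair of the class comes in, the estimate of the gap at ωB97M-V/def2-TZVP is the gap at M06-2X/def2-TZVP, to within 0.3 kcal/mol in eight cases of ten; a single barrier is another matter: its median move, 3.2 kcal/mol, is at least twice the gap's, 0.1 kcal/mol; these numbers leave aside how near either level comes to the truth. For this pair the gap's move is 0.1 kcal/mol: within the 0.3 kcal/mol that covers eight cases of ten; the order of the two holds, with the trifluoroacetyl member the lower at M06-2X/def2-TZVP as at ωB97M-V/def2-TZVP.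

How often such an estimate holds was counted on some computed cases of the class; for further cases it may hold less often.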